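Note to self, groups at the reacting atoms, straight off the drawing `C[C:6](=[O:8])[C@H:2](c1ccco1)[SiH:3](C)C>>C/[C:6]([O:8][SiH:3](C)C)=[CH:2]/c1ccco1`: C2 carries a hydrogen, a furan ring, Si3 and C6, and its neighbour C6 carries a methyl group and O8. As drawn, from left to right, this step is a 1,3-shift of a silyl group from carbon to oxygen. The left side is a ketone: C6 is the carbonyl carbon, doubly bonded to O8, and C2 is the carbon beside it, a stereocentre as drawn. Si3 is a dimethylsilyl group, with two methyl groups and one hydrogen of its own. The furan ring is attached to C2 through the ring carbon next to the ring oxygen. The right side is a silyl enol ether, with O8 as the bridge between C6 and Si3. On the product side Si3-O8 is the new bond, and Si3-C2 is gone. C2-C6 rises to a double bond. C6-O8 drops to a single bond. In the product, C2 bears the hydrogen and the furan ring besides C6, and it is no longer a stereocentre. O8, a terminal oxygen on the left, has two single bonds on the right.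

Electronic energies in the gas phase are used throughout; by reaction energy is meant the difference between the reactant and the product, each at its lowest located minimum; both levels are run on one set of geometries, from B3LYP-D3(BJ)/def2-SVP. From M06-2X/def2-TZVP to ωB97M-V/def2-TZVP this step's reaction energy goes from -16.4 kcal/mol to -12.9 kcal/mol; that is a shift of +3.5 kcal/mol. For this class (203 counted steps), the same change of level shifts the reaction energy by +2.9 kcal/mol in the median, by +2.5 kcal/mol to +3.4 kcal/mol in eight of ten; among those counted, this step lies over that span. On a further step of the class, the reaction energy at ωB97M-V/def2-TZVP is estimated as the one at M06-2X/def2-TZVP plus 2.9 kcal/mol; 0.5 kcal/mol is the margin (how far that span reaches from its median); it is the shift's spread that the margin measures: how near either level comes to the true value is another matter. For this step the rule yields -16.4 kcal/mol plus 2.9 kcal/mol, that is -13.5 kcal/mol; the calculation at ωB97M-V/def2-TZVP has -12.9 kcal/mol; the two values lie 0.6 kcal/mol apart, outside the margin.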